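We put the step on the board and read the left side first: `CC(C)C[C@H:3]1[CH:6]=[CH:4][CH2:8][S@:7](=O)[O:1]1>>CC(C)C/[CH:3]=[CH:6]\[CH:4]=[CH2:8].O=[S:7]=[O:1]`. The ring has six atoms. An isobutyl group hangs on C3, and C3 also holds the ring oxygen O1. O1 is bonded to the sulfur S7, which carries a second oxygen outside the ring. S7 in turn is bonded to C8, a plain methylene carbon. Between C3 and C8 we see C6 and C4, joined by a double bond.

The step drawn here, read from left to right, is a retro-hetero-Diels-Alder loss of sulfur dioxide from a sultine to a diene.

Reading across the arrow, C3-O1 breaks and C8-S7 breaks. C6-C3 rises to a double bond, C8-C4 rises to a double bond, and C4-C6 drops to a single bond. O1-S7 rises to a double bond, and S7 leaves with both its oxygens.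

What should this cost? The forecaster judged this ring to be fragile and expected a barrier to match. The forecaster reasoned that the ring would give up two sigma bonds for pi bonds and the dioxide. It thought that the new diene would be the less favoured geometric isomer. It argued that the conjugated diene and the stabilised small molecule would pay back part of the price. The forecaster concluded that the reaction should end above the ring in electronic energy.

Now we go to the calculation. The level is ωB97M-V/def2-TZVP//B3LYP-D3(BJ)/def2-SVP in the gas phase and the energies are given in electronic energy, unless something else is named; a barrier is counted from the reactant at its lowest located minimum. The saddle point is endo, and the reacting atoms form a ring of six atoms there. For the height of that saddle point, the calculation finds a barrier of 27.4 kcal/mol in electronic energy above the reactant at its lowest located minimum at ωB97M-V/def2-TZVP//B3LYP-D3(BJ)/def2-SVP in the gas phase. The blind forecast of 22.0 kcal/mol for the barrier in electronic energy above the reactant at its lowest located minimum at ωB97M-V/def2-TZVP//B3LYP-D3(BJ)/def2-SVP in the gas phase came out 5.4 kcal/mol too low.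

Next we hold the geometries still and swap the method. The barrier in electronic energy above the reactant at its lowest located minimum in the gas phase, always with the saddle point and the minima on both sides as optimised at B3LYP-D3(BJ)/def2-SVP, comes to 21.8 kcal/mol at B3LYP-D3(BJ)/def2-SVP, 23.5 kcal/mol at PBE0-D3(BJ)/def2-TZVP, 30.1 kcal/mol at ωB97X-D/def2-SVP and 27.4 kcal/mol at ωB97M-V/def2-TZVP. Beside that row we write two offsets. Set against B3LYP-D3(BJ)/def2-SVP, PBE0-D3(BJ)/def2-TZVP//B3LYP-D3(BJ)/def2-SVP raises the barrier, counted from the reactant at its lowest located minimum, by 1.7 kcal/mol, both in electronic energy in the gas phase. Set against B3LYP-D3(BJ)/def2-SVP, ωB97X-D/def2-SVP//B3LYP-D3(BJ)/def2-SVP raises the barrier, counted from the reactant at its lowest located minimum, by 8.3 kcal/mol, both in electronic energy in the gas phase.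

Where does the step lead? The path ends with a reaction energy of 6.6 kcal/mol in electronic energy between the minima at the two ends of the path at ωB97M-V/def2-TZVP//B3LYP-D3(BJ)/def2-SVP in the gas phase. The same two minima show a reaction energy of 8.4 kcal/mol in electronic energy between the minima at the two ends of the path at B3LYP-D3(BJ)/def2-SVP in the gas phase. The separated sides show a reaction energy of 8.9 kcal/mol in electronic energy between the separate, relaxed molecules of the two sides at ωB97M-V/def2-TZVP//B3LYP-D3(BJ)/def2-SVP in the gas phase. The blind forecast of 9.0 kcal/mol for the reaction energy in electronic energy between the separate, relaxed molecules of the two sides at ωB97M-V/def2-TZVP//B3LYP-D3(BJ)/def2-SVP in the gas phase came out 0.1 kcal/mol too high, which counts as a hit.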